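`CC(=O)c1cc[c:1]([S@@+:6]([CH2-:4])[CH2:8][CH3:9])cc1`

I start at the sulfur. S6 carries three carbons: the ring carbon C1, the methylene carbon C4 and C8 of an ethyl group. C4 bears the formal negative charge and S6 the formal positive one. C9 is the methyl end of the ethyl group, and H9 is bonded to C9. The benzene ring has an acetyl group para to C1.

I write the step down: `CC(=O)c1cc[c:1]([S@@+:6]([CH2-:4])[CH2:8][CH3:9])cc1>>CC(=O)c1cc[c:1]([S:6][CH3:4])cc1.[CH2:8]=[CH2:9]`.

Now I read off the bonds. H9-C4 forms. H9-C9 breaks. C8-S6 breaks. C9-C8 rises to a double bond. S6 keeps C1 and C4. Both formal charges are gone on the right, which shows a neutral sulfide and ethene.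

As drawn, from left to right, this step is an alpha',beta elimination of a free sulfonium ylide over five centres, the ylide carbon taking the beta hydrogen, giving an alkene and a sulfide.

Two questions are open. How high is the barrier? And how far does that number differ from one level to another?

I pin down the geometries. The saddle point and the minima on both sides were optimised at B3LYP-D3(BJ)/def2-SVP, and every other level is a single point on those structures. I fix the convention now: unless something else is named, an energy here is an electronic energy at B3LYP-D3(BJ)/def2-SVP in the gas phase and a barrier is counted from the reactant at its lowest located minimum.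

The calculation yields a barrier of 11.7 kcal/mol at B3LYP-D3(BJ)/def2-SVP in the gas phase, in electronic energy, above the reactant at its lowest located minimum. What separates the two sides of the reaction? Here I have a -31.0 kcal/mol reaction energy at B3LYP-D3(BJ)/def2-SVP in the gas phase, in electronic energy, between the separate, relaxed molecules of the two sides.

I take B3LYP/6-31G(d) next. For the saddle point it gives a barrier of 12.7 kcal/mol at B3LYP/6-31G(d)//B3LYP-D3(BJ)/def2-SVP in the gas phase, in electronic energy, above the reactant at its lowest located minimum. For the two sides it gives a -38.3 kcal/mol reaction energy at B3LYP/6-31G(d)//B3LYP-D3(BJ)/def2-SVP in the gas phase, in electronic energy, between the separate, relaxed molecules of the two sides.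

I keep that basis set and turn to M06-2X/6-31G(d). The saddle point now stands at a barrier of 16.3 kcal/mol at M06-2X/6-31G(d)//B3LYP-D3(BJ)/def2-SVP in the gas phase, in electronic energy, above the reactant at its lowest located minimum. The two sides come to a -32.4 kcal/mol reaction energy at M06-2X/6-31G(d)//B3LYP-D3(BJ)/def2-SVP in the gas phase, in electronic energy, between the separate, relaxed molecules of the two sides. What is the shift against the geometry's own level? Set against B3LYP-D3(BJ)/def2-SVP, M06-2X/6-31G(d)//B3LYP-D3(BJ)/def2-SVP raises the barrier, counted from the reactant at its lowest located minimum, by 4.6 kcal/mol; both barriers are in electronic energy in the gas phase.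

Two levels remain, and they share a basis set. I begin with PBE0-D3(BJ)/def2-TZVP. Its result for the saddle point is a barrier of 16.6 kcal/mol at PBE0-D3(BJ)/def2-TZVP//B3LYP-D3(BJ)/def2-SVP in the gas phase, in electronic energy, above the reactant at its lowest located minimum. Its result for the two sides is a -23.3 kcal/mol reaction energy at PBE0-D3(BJ)/def2-TZVP//B3LYP-D3(BJ)/def2-SVP in the gas phase, in electronic energy, between the separate, relaxed molecules of the two sides. I ask for the shift again. Set against B3LYP-D3(BJ)/def2-SVP, PBE0-D3(BJ)/def2-TZVP//B3LYP-D3(BJ)/def2-SVP raises the barrier, counted from the reactant at its lowest located minimum, by 4.9 kcal/mol; both barriers are in electronic energy in the gas phase.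

One level is left. The saddle point here has a barrier of 20.2 kcal/mol at ωB97M-V/def2-TZVP//B3LYP-D3(BJ)/def2-SVP in the gas phase, in electronic energy, above the reactant at its lowest located minimum. The two sides have a -27.6 kcal/mol reaction energy at ωB97M-V/def2-TZVP//B3LYP-D3(BJ)/def2-SVP in the gas phase, in electronic energy, between the separate, relaxed molecules of the two sides. One shift is left to write down. Set against B3LYP-D3(BJ)/def2-SVP, ωB97M-V/def2-TZVP//B3LYP-D3(BJ)/def2-SVP raises the barrier, counted from the reactant at its lowest located minimum, by 8.5 kcal/mol; both barriers are in electronic energy in the gas phase.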